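What did the forecaster have in front of it? The drawn structures, the list of bonds that change, the method and the medium. What did it lack? Every number of the calculation. I start from the same place.

The reactant is `CC(C(=O)O)C(N)O`. With labels it reads `C[CH:8]([C:6](O)=[O:2])[CH:1](N)[OH:4]`. C8 carries a methyl group, the acid carbon C6 and the carbinol carbon C1. C1 carries an amino group and the hydroxyl oxygen O4, and O4 carries H4. O2 is the carbonyl oxygen on C6. I walk round: O2, C6, C8, C1, O4, H4. The reacting atoms form a ring of six atoms at the transition state.

Now the changes as drawn. O2-H4 forms. H4-O4 breaks. C8-C1 breaks. C1-O4 rises to a double bond. C6-C8 rises to a double bond. C6-O2 drops to a single bond. Two fragments leave: `CC=C(O)O` and `NC=O`.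

Next, the forecast. The forecaster pictured a cyclic hydrogen shuttle between the two oxygens with the carbon-carbon bond giving way in the same step. It reasoned that the nitrogen lone pair on C1 would help the new carbonyl group of the leaving fragment. It thought the methyl group and the second hydroxyl group would steady the other fragment. The forecaster judged that the enol form of an acid should be costly, and it reasoned that this would push the barrier upward. It expected the new carbonyl group to pay back part of that cost. From these considerations the forecaster guessed its barrier. For the geometry, it expected the carbon-carbon bond to be roughly midway to broken and stretched accordingly. It expected the hydrogen to sit between the two oxygens, with the forming bond somewhat longer than a normal hydroxyl bond. The forecaster reasoned that cleavage and transfer would both be about midway, so it expected a central transition state.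

Now the calculation. I take geometry before energy. I begin with the hydrogen. It starts with H4-O4 at 0.97 Å at the reactant end of the path. At the saddle point the optimised structure has O2-H4 at 1.28 Å at the transition state and H4-O4 at 1.14 Å. On the forming bond: the forecast of 1.25 Å for O2-H4 was 0.03 Å too short, which counts as a hit. I set the two oxygen contacts side by side: H4-O4 at the transition state, 1.14 Å, is shorter than O2-H4, 1.28 Å.

Then the carbon-carbon bond. The computed path begins with C8-C1 at 1.56 Å at the reactant end of the path. It reaches C8-C1 at 2.35 Å at the transition state. The forecast of 2.05 Å for C8-C1 was 0.30 Å too short.

Lengths are one measure. I want a second one. A word on conventions: charges are IAO charges and bond orders are Wiberg bond orders in the IAO basis, at B3LYP-D3(BJ)/def2-SVP. I find a C8-C1 bond order of 0.28 at the transition state, beside an O2-H4 bond order of 0.36 and an H4-O4 bond order of 0.50. The three bonds that only change order show a C1-O4 bond order of 1.32, a C6-C8 bond order of 1.38 and a C6-O2 bond order of 1.32.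

How far has each bond come? For the cleavage, C8-C1 has made 70% of its change in bond order. For the hydrogen, O2-H4 has made 45% of its change in bond order, and H4-O4 has made 45% of its change in bond order. I commit to that: at the transition state, H4-O4 and O2-H4 are about equally far along. And at the transition state, C8-C1 is further along than O2-H4. The forecaster had put both cleavage and transfer at about midway, but the cleavage has gone further than that. As to the course of the reaction, the path runs in one stage. Averaging, the three forming and breaking bonds have made 53% of their change in bond order on average at the transition state. Where the saddle point lies on the path: the blind forecast that the transition state would be central holds: the transition state is central.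

Charges next, each beside its starting value. C8 goes from -0.18 e on C8 at the reactant end of the path to -0.30 e on C8 at the transition state. C1 goes from 0.22 e on C1 at the reactant end of the path to 0.29 e on C1 at the transition state.

Last, the energy. For what comes now, energies are given in electronic energy at M06-2X/def2-TZVP//B3LYP-D3(BJ)/def2-SVP in the gas phase, unless something else is named, and a barrier is counted from the minimum at the reactant end of the path. Between the ends of the path there is a 13.5 kcal/mol reaction energy in electronic energy between the minima at the two ends of the path at M06-2X/def2-TZVP//B3LYP-D3(BJ)/def2-SVP in the gas phase. The climb comes out as a barrier of 31.0 kcal/mol in electronic energy above the minimum at the reactant end of the path at M06-2X/def2-TZVP//B3LYP-D3(BJ)/def2-SVP in the gas phase. Set against that number, the blind forecast of 37.0 kcal/mol for the barrier in electronic energy above the minimum at the reactant end of the path at M06-2X/def2-TZVP//B3LYP-D3(BJ)/def2-SVP in the gas phase was 6.0 kcal/mol too high.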